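The forecaster saw two drawn structures, the bonds that change, and nothing numerical: no energy, no length, no bond order. The reactant is `[H]/[N:9]=[C:8](/C[NH:1][NH2:2])C(N)=O` and the product is `[H]/[N:2]=[N:1]/C[CH:8](C(N)=O)[NH2:9]`.

What do the drawings say must happen? N1 and N2 are neighbours, and each carries a hydrogen that leaves. N1-H1 breaks and C8-H1 forms. N2-H2 breaks and N9-H2 forms. The single bond N1-N2 rises to a double bond, and the double bond C8-N9 drops to a single bond. A methylene group joins N1 to C8, and C8 also bears the amide group. The reacting atoms N1, N2, H2, N9, C8 and H1 form a ring of six atoms at the transition state.

How high did the forecaster put the barrier? The forecaster pictured both hydrogens moving in one motion around that ring. It reasoned that the methylene bridge would stiffen the arrangement, so that both transfers would have to be bent. The forecaster thought that this bending should add to the cost. It reasoned that the driving force would be slight, and it thought that double hydrogen transfers of this bent kind should share a common range of barriers. The guessed barrier was taken from that range.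

What did it picture at the saddle point? The forecaster expected H2 to be near the midpoint of its way from N2 to N9. It guessed the breaking N2-H2 as moderately stretched, and it guessed the forming N9-H2 as somewhat the longer of the two. The forecaster concluded that the transition state would be central.

Now the geometry of the optimised saddle point, beginning with the bond to the imine nitrogen. The calculation finds N9-H2 at 1.03 Å at the transition state, beside N9-H2 at 1.02 Å at the product end of the path. On this distance, the blind forecast of 1.35 Å for N9-H2 at the transition state came out 0.32 Å too long.

Where is H2 relative to the nitrogen that it leaves? This bond starts with N2-H2 at 1.02 Å at the reactant end of the path, and the saddle point has N2-H2 at 2.06 Å at the transition state. The forecast of 1.25 Å for N2-H2 came out 0.81 Å too short.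

What of the other hydrogen? For H1 the optimised structure has N1-H1 at 1.30 Å and C8-H1 at 1.56 Å. As for the sequence, along the path N1-H1 lags behind N2-H2, and along the path N1-H1 and C8-H1 change together. The path runs in two stages through a single transition state, with no minimum between them.

What does the climb cost? A convention comes before the energy: unless something else is named, an energy here is an electronic energy at B3LYP-D3(BJ)/def2-SVP in the gas phase, and a barrier is counted from the minimum at the reactant end of the path. The computed profile shows a barrier in electronic energy above the minimum at the reactant end of the path at B3LYP-D3(BJ)/def2-SVP in the gas phase that comes to 41.8 kcal/mol. For this quantity, the blind forecast of 35.0 kcal/mol for the barrier in electronic energy above the minimum at the reactant end of the path at B3LYP-D3(BJ)/def2-SVP in the gas phase came out 6.8 kcal/mol too low.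

How far have the bonds come at the top? A word on definitions: charges are IAO charges and bond orders are Wiberg bond orders in the IAO basis. For the H2 pair, N2-H2 has made 94% of its change in bond order at the transition state, and N9-H2 has made 93% of its change in bond order. For the H1 pair, N1-H1 has made 43% of its change in bond order, and C8-H1 has made 35% of its change in bond order. Over the whole set, the four forming and breaking bonds have made 66% of their change in bond order on average. Regarding the position of the saddle point on the path, the blind forecast that the transition state would be central does not hold: this is a late transition state. This step's barrier is better taken from ωB97M-V/def2-TZVP, which on the same geometries gives 49.1 kcal/mol.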